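Which groups sit on the reacting atoms in `C[CH:8]=[N+:3]=[N-:9].C[C:2]#[C:5]C=O>>C[C@@H:8]1[N:3]=[N:9][C:5](C=O)=[C:2]1C`? As drawn, from left to right, this step is a 1,3-dipolar cycloaddition of a diazo compound to an alkyne.

On the diazo compound, C8 carries a methyl group and one hydrogen and is double-bonded to N3, whose formal positive charge stands beside the formal negative charge of the terminal N9. On the alkyne, C2 carries a methyl group, C5 carries a formyl group, and the two carbons share a triple bond.

Which bonds are new on the product side? C8-C2 forms and N9-C5 forms, and these two new bonds close a five-membered ring of C8, N3, N9, C5 and C2.

What becomes of the multiple bonds at these atoms? C8-N3 drops to a single bond, and C2-C5, triple in the alkyne, is a double bond in the product.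

What is the product? It is one neutral molecule whose ring holds two adjacent nitrogens, and C8, the one saturated ring carbon, is drawn as a stereocentre.

The geometries come from B3LYP-D3(BJ)/def2-SVP and stay the same at both levels; the energies are electronic, in the gas phase; each reaction energy is taken between the separate, relaxed molecules of the two sides. For this step the calculation gives a reaction energy of -51.7 kcal/mol at B3LYP/def2-SVP and of -58.7 kcal/mol at B3LYP-D3(BJ)/def2-SVP; that is a shift of -7.0 kcal/mol. For this class (479 counted steps), the median shift is -7.3 kcal/mol, with eight of ten between -9.5 kcal/mol and -5.5 kcal/mol; this step, one of those counted, lies inside that span. On a further step of the class, the reaction energy at B3LYP-D3(BJ)/def2-SVP is estimated as the one at B3LYP/def2-SVP less 7.3 kcal/mol, with a margin of 2.2 kcal/mol, as far as that span reaches from the median; the margin tells how well the one level can stand in for the other in this class, not how accurate either is. On this step: -51.7 kcal/mol less 7.3 kcal/mol gives -59.0 kcal/mol, against -58.7 kcal/mol at B3LYP-D3(BJ)/def2-SVP, a gap of 0.3 kcal/mol, inside the margin.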